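The bonds to sort out in `CN[C:2](=[O:6])[CH2:4]O>>CN[C-:2]=[O+:6][CH2:4]O` are O6-C4, which forms, and C2-C4, which breaks. Sorted by what happens to the bonds, this step stands with steps that start from one molecule, from two public data sets, recomputed at one level, in which likewise a carbon-oxygen bond forms and a carbon-carbon bond breaks. The sorting looks at the changing bonds and at which of them share an atom, at nothing beyond in the molecule; the members hold up to 9 non-hydrogen atoms.

Both sides of the arrow hold the same atoms, so this is an isomerisation of a single molecule. The reactant, `CN[C:2](=[O:6])[CH2:4]O`, is a small secondary amide. Its carbonyl carbon, C2, carries three neighbours: the carbonyl oxygen O6, the nitrogen with its methyl group and one hydrogen, and the methylene carbon C4. C4 holds a hydroxyl group and two hydrogens beside its bond to C2. O6 is a terminal oxygen, bonded to C2 alone, and no atom of the reactant bears a formal charge. C4 has to exchange C2 for O6 as its bonding partner, and O6 is the neighbour of C2. At the saddle point the reacting atoms C2, O6 and C4 form a ring of three atoms. The product, `CN[C-:2]=[O+:6][CH2:4]O`, has a new single bond O6-C4. O6 now bears two carbons, C2 and C4, and a formal positive charge. C2 now bears the nitrogen and O6 alone, with a formal negative charge. The two formal charges stand on adjacent atoms and cancel, leaving a neutral molecule.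

The two barriers told here count from the minimum at the reactant end of the path; in this class one molecule passes through the saddle point; all at B3LYP-D3(BJ)/def2-SVP, geometries and harmonic frequencies too, as an ideal gas at 298.15 K and 1 atm. Three terms lead from the electronic barrier to the free energy of activation: zero-point energy, thermal enthalpy, and minus the temperature times the entropy, each as a change. The electronic barrier of this step, 96.6 kcal/mol, becomes 94.4 kcal/mol in free energy: the correction amounts to -2.2 kcal/mol. By itself the entropy term is -0.2 kcal/mol: on one molecule's way to the saddle point, translation and nearly all rotation stay as they were. 44 steps counted for the class: a median correction of -2.0 kcal/mol, four in five between -2.9 kcal/mol and -1.0 kcal/mol; this step's correction lies inside that range. For a further step of the class: its electronic barrier less 2.0 kcal/mol, margin 1.0 kcal/mol: enough in at least four of five counted steps. For this step the median correction gives 94.6 kcal/mol, the computed barrier 94.4 kcal/mol: a gap of 0.2 kcal/mol, inside the margin.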